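The structures as drawn are `n1([C@@H]2CCCN(CC)C2)c2[n:8]cccc2c(S(=O)(C2N3[C@@H](NC=2Cl)SC=C3)=O)c1.C[CH2:2][Br:5]>>[n+:8]1(cccc2c1n(cc2S(C1=C(N[C@H]2SC=CN12)Cl)(=O)=O)[C@@H]1CCCN(C1)CC)[CH2:2]C.[Br-:5]`.

The substrate holds a six-membered ring with one nitrogen, fused to a five-membered ring with one nitrogen. The nitrogen of the six-membered ring is N8. One neighbour of N8 is a ring carbon bearing hydrogen. The other neighbour is a fusion carbon, which is bonded to the nitrogen of the five-membered ring. That second nitrogen carries a saturated six-membered ring with an ethyl group on its own nitrogen, and a sulfonyl group stands on a carbon of the five-membered ring. In the bromoethane, C2 carries a methyl group, two hydrogens and Br5.

Between the two sides, N8-C2 forms and C2-Br5 breaks. In the product N8 bears the ethyl group and a positive formal charge, and bromide stands apart.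

In kind, the step is a halide displacement at carbon by the ring nitrogen of a pyridine-type heteroarene.

How high is the barrier of this step? Does one saddle point give one number, or several, and what separates them?

For the numbers below, barriers start from the isolated molecules, in gas-phase electronic energy, if nothing else is said. The energies and structures are those of the neural network potential OrbMol v2.

The bare electronic energy comes first: the step has a 32.8 kcal/mol barrier, in electronic energy, above the separated molecules. The path was followed from a single initial conformer.

What becomes of that number once the vibrations enter? In the treatment of low modes after Grimme, each vibration's entropy lies between that of a harmonic oscillator and that of a free rotor, the softer vibrations standing closer to the rotor, while zero-point energy and enthalpy stay harmonic. On the scale of free energy (low modes treated after Grimme, at 298 K and 1 atm), the barrier from the isolated molecules lies 13.8 kcal/mol above its value in electronic energy. The step then has a 46.6 kcal/mol barrier, in free energy, above the separated molecules.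

From where is the barrier counted? Two partners offer two zeros, and the second one belongs to the two molecules in contact. The same saddle point has a 38.7 kcal/mol barrier, in electronic energy, above the complex of the two partners. From the two partners' complex the electronic barrier is 5.9 kcal/mol higher than from the isolated molecules. The free-energy counterpart is a 39.9 kcal/mol barrier, in free energy, above the two partners' complex. The potential aims to copy ωB97M-V in def2-TZVPD.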